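`C/[CH:6]=[CH:1]/[CH2:7][O:9]/[CH:3]=[CH:2]\c1ccc(O)cc1`

A: Begin with the ring in which the bonds change: six atoms, C2, C3, O9, C7, C1 and C6, joined in that order, with C6 back to C2 as the closing link. The reaction as drawn is `C/[CH:6]=[CH:1]/[CH2:7][O:9]/[CH:3]=[CH:2]\c1ccc(O)cc1>>C[C@H:6]([CH:1]=[CH2:7])[C@@H:2](c1ccc(O)cc1)[CH:3]=[O:9]`.

B: What hangs on that chain?

A: C2 carries the hydroxyphenyl ring and C6 carries a methyl group, while C3, C1 and C7 carry only hydrogen. In the reactant, O9 links C3 and C7, and double bonds stand at C2-C3 and C1-C6.

B: And which bonds does the drawing change?

A: C2-C6 forms and O9-C7 breaks. C3-O9 rises to a double bond, and C7-C1 rises to a double bond. C2-C3 drops to a single bond, and C1-C6 drops to a single bond.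

A: As drawn, from left to right, this step is a Claisen-type [3,3]-sigmatropic rearrangement of an allyl vinyl or allyl aryl ether, sulfide or amine.

B: The drawing leaves the course of the path open. Let us walk it from the reactant end. Which conventions do we use?

A: Unless the sentence names something else, read every energy as electronic energy at B3LYP-D3(BJ)/def2-SVP in the gas phase and every barrier as measured from the minimum at the reactant end of the path. Likewise, charges are IAO charges and bond orders are Wiberg bond orders in the IAO basis. Watch the pair C2 and C6 and the pair O9 and C7 as we go: those are the atoms of the drawn bonds that form and break.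

B: Where do C2-C6 and O9-C7 stand near the start of the stretch?

A: Once 2% of the stretch of the path in which the bonds change lies behind, the electronic energy at B3LYP-D3(BJ)/def2-SVP in the gas phase has come to 10.1 kcal/mol above the minimum at the reactant end of the path; C2-C6 measures 2.81 Å (bond order 0.03), O9-C7 measures 1.52 Å (0.85).

B: Where does the transition state lie?

A: The transition state comes at 39% of the stretch of the path in which the bonds change. The two forming and breaking bonds have made 45% of their change in bond order at the transition state, on average: by that measure (under 40% early, over 60% late) it is central; where it lies on the way, in per cent of the stretch, is another measure.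

B: How high does it stand?

A: The calculation gives a barrier of 22.9 kcal/mol at B3LYP-D3(BJ)/def2-SVP in the gas phase, in electronic energy, above the minimum at the reactant end of the path. Beside it stands a barrier of 29.9 kcal/mol at ωB97M-V/def2-TZVP//B3LYP-D3(BJ)/def2-SVP in the gas phase, in electronic energy, above the minimum at the reactant end of the path.

B: Do C2-C6 and O9-C7 change together or one after the other?

A: Along the path C2-C6 lags behind O9-C7. O9-C7 is half changed at 29% of the stretch of the path in which the bonds change, and C2-C6 is half changed at 63% of that stretch. The path has a single stage.

B: Now C2-C6 and O9-C7 beyond the transition state. How do they stand there?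

A: Once 96% of the stretch of the path in which the bonds change lies behind, the electronic energy at B3LYP-D3(BJ)/def2-SVP in the gas phase has come to 0.3 kcal/mol above the minimum at the reactant end of the path; C2-C6 measures 1.72 Å (bond order 0.84), O9-C7 measures 2.59 Å (0.03). At 96% of that stretch the path is not yet at its end: the energy there lies 10.1 kcal/mol above the minimum at the product end of the path. The step comes with a -9.8 kcal/mol reaction energy at B3LYP-D3(BJ)/def2-SVP in the gas phase, in electronic energy, between the minima at the two ends of the path.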